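The forecaster could see the two drawn structures, the list of bonds that change, and the method; it could see no energy and no geometry. The starting material is `N[c:7]1[nH][cH:4][c:2](O)[cH:9]1`, a five-membered ring holding one nitrogen, with an amino group on C7 and a hydroxy group on C2. The product is `N[C@:7]12N[C@H:4]1[C:2](O)=[CH:9]2`. Between the two drawings a new bond C7-C4 forms across the ring nitrogen. That nitrogen ends up in a three-membered ring with C7 and C4, and C7, C4, C2 and C9 make up a four-membered ring that shares the new bond. The ring's only remaining double bond lies between C2 and C9, and it carries the hydroxy group.

The forecaster reasoned that the whole cost would be the loss of the flat ring's special stabilization together with the price of building two small fused rings. It expected the product to lie high above the starting material. The forecaster inferred that the transition state should therefore sit toward the product side and be high in energy. The amino group was thought to add somewhat to the cost, and the hydroxy group was expected to give roughly that amount back. For the new bond, the forecaster reasoned that a product-like saddle point should already have C7 and C4 drawn close, though still beyond the distance of a finished single bond.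

Now to what the calculation gives, geometry before energy. As for the course of the reaction, the path runs in one stage. The saddle point has C7-C4 measuring 1.84 Å at the transition state, and the path ends with C7-C4 measuring 1.49 Å at the product end of the path. A note on terms: by bond order is meant the Wiberg bond order in the IAO basis, by charge the IAO charge, at B3LYP-D3(BJ)/def2-SVP. The calculation gives C7-C4 with a bond order of 0.45 at the transition state, and C7-C4 stands at 41% of its change in bond order. Around the four-membered ring it finds C2-C4 with a bond order of 1.19, C2-C9 with a bond order of 1.47 and C7-C9 with a bond order of 0.97. The two carbons being joined start with C7 with a charge of 0.16 e at the reactant end of the path and C4 with a charge of -0.18 e. At the saddle point the calculation gives C7 with a charge of 0.34 e at the transition state and C4 with a charge of -0.24 e.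

The question of cost needs a convention: energies are given in electronic energy at ωB97M-V/def2-TZVP//B3LYP-D3(BJ)/def2-SVP in the gas phase, unless something else is named, and a barrier is counted from the minimum at the reactant end of the path. The calculation gives a barrier of 82.1 kcal/mol in electronic energy above the minimum at the reactant end of the path at ωB97M-V/def2-TZVP//B3LYP-D3(BJ)/def2-SVP in the gas phase. For the whole step it gives a reaction energy of 67.1 kcal/mol in electronic energy between the minima at the two ends of the path at ωB97M-V/def2-TZVP//B3LYP-D3(BJ)/def2-SVP in the gas phase.

That leaves the three guesses, taken one at a time. On the distance: the blind forecast of 1.92 Å for C7-C4 at the transition state came out 0.08 Å too long, which counts as a hit. On where the saddle point lies along the path: the blind forecast that the transition state would be late does not hold: the saddle point is central. On the height: the blind forecast of 72.0 kcal/mol for the barrier in electronic energy above the minimum at the reactant end of the path at ωB97M-V/def2-TZVP//B3LYP-D3(BJ)/def2-SVP in the gas phase came out 10.1 kcal/mol too low.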